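`Fc1ccc([C:7]([CH:9]=[CH2:4])=[CH2:2])cc1.FC[CH:8]=[O:1]`

The diene carries a fluorophenyl group on C7, one of its inner carbons. C7 is bonded to the methylene end C2 and to C9, and C9 is bonded to the methylene end C4. The aldehyde carries a fluoromethyl group on the carbonyl carbon C8, whose oxygen is O1. The reaction as drawn is `Fc1ccc([C:7]([CH:9]=[CH2:4])=[CH2:2])cc1.FC[CH:8]=[O:1]>>FC[C@H:8]1[CH2:2][C:7](c2ccc(F)cc2)=[CH:9][CH2:4][O:1]1`.

The step drawn here, read from left to right, is a hetero-Diels-Alder reaction of a diene with a heterodienophile.

Which bonds change? C2-C8 and C4-O1 are the new bonds, and they close a ring of six atoms in the product. C8-O1 drops to a single bond. C2-C7 and C9-C4 each drop to a single bond, and C7-C9 rises to a double bond. The transition state is exo.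

What could one foresee from the structures alone? The forecaster reasoned that the fluoromethyl group would lower the unoccupied orbital of the carbonyl. It thought this would make the aldehyde a somewhat better partner than an unactivated one. An aldehyde without a catalyst should still be a poor partner, and the forecaster expected a hard climb for that reason. The forecaster reasoned that two pi bonds would be traded for two sigma bonds. It thought the strong carbon-oxygen pi bond would make the reaction less downhill than an all-carbon case. It expected a downhill reaction all the same.

How high is the barrier? The setting, unless another is named: electronic energy, ωB97M-V/def2-TZVP//B3LYP-D3(BJ)/def2-SVP, the gas phase, with a barrier measured from the separated molecules. Under that convention the calculation gives a 21.5 kcal/mol barrier above the separated molecules, in electronic energy at ωB97M-V/def2-TZVP//B3LYP-D3(BJ)/def2-SVP in the gas phase. On the height of the climb, the blind forecast of 26.0 kcal/mol for the barrier in electronic energy above the separated molecules at ωB97M-V/def2-TZVP//B3LYP-D3(BJ)/def2-SVP in the gas phase was 4.5 kcal/mol too high.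

What happens when electronic energy gives way to other kinds of energy? Zero-point energy brings a 23.8 kcal/mol barrier above the separated molecules, in electronic energy with zero-point energy at ωB97M-V/def2-TZVP//B3LYP-D3(BJ)/def2-SVP in the gas phase. Enthalpy yields a 22.9 kcal/mol barrier above the separated molecules, in enthalpy at ωB97M-V/def2-TZVP//B3LYP-D3(BJ)/def2-SVP in the gas phase. Harmonic free energy yields a 36.9 kcal/mol barrier above the separated molecules, in free energy (harmonic, 1 atm) at ωB97M-V/def2-TZVP//B3LYP-D3(BJ)/def2-SVP in the gas phase. With Grimme's treatment of the low modes the calculation arrives at a 37.6 kcal/mol barrier above the separated molecules, in free energy (low modes after Grimme, 1 atm) at ωB97M-V/def2-TZVP//B3LYP-D3(BJ)/def2-SVP in the gas phase.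

The standard state names the reference that a free energy is counted from: a pressure for a gas, a molar concentration for dissolved species. On the molar standard state, the harmonic treatment gives a 35.0 kcal/mol barrier above the separated molecules, in free energy (harmonic, 1 M) at ωB97M-V/def2-TZVP//B3LYP-D3(BJ)/def2-SVP in the gas phase. The low modes after Grimme give a 35.7 kcal/mol barrier above the separated molecules, in free energy (low modes after Grimme, 1 M) at ωB97M-V/def2-TZVP//B3LYP-D3(BJ)/def2-SVP in the gas phase on that same state.

What do other levels make of the same geometries? The barrier in electronic energy above the separated molecules in the gas phase, always with the saddle point and the minima on both sides as optimised at B3LYP-D3(BJ)/def2-SVP, comes to 14.9 kcal/mol at B3LYP-D3(BJ)/def2-SVP, 21.5 kcal/mol at M06-2X/def2-TZVP, 22.6 kcal/mol at ωB97X-D/def2-TZVP and 21.5 kcal/mol at ωB97M-V/def2-TZVP. In the first comparison, from B3LYP-D3(BJ)/def2-SVP to M06-2X/def2-TZVP//B3LYP-D3(BJ)/def2-SVP the barrier, counted from the separated molecules, rises by 6.6 kcal/mol; both barriers are in electronic energy in the gas phase. In the second, from B3LYP-D3(BJ)/def2-SVP to ωB97X-D/def2-TZVP//B3LYP-D3(BJ)/def2-SVP the barrier, counted from the separated molecules, rises by 7.7 kcal/mol; both barriers are in electronic energy in the gas phase.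

Where does the step lead? The path spans a reaction energy of -27.5 kcal/mol between the minima at the two ends of the path, in electronic energy at ωB97M-V/def2-TZVP//B3LYP-D3(BJ)/def2-SVP in the gas phase. The geometry's own level has a reaction energy of -26.9 kcal/mol between the minima at the two ends of the path, in electronic energy at B3LYP-D3(BJ)/def2-SVP in the gas phase. The relaxed molecules show a reaction energy of -31.3 kcal/mol between the separate, relaxed molecules of the two sides, in electronic energy at ωB97M-V/def2-TZVP//B3LYP-D3(BJ)/def2-SVP in the gas phase. As for the overall energy, the blind forecast of -20.0 kcal/mol for the reaction energy in electronic energy between the separate, relaxed molecules of the two sides at ωB97M-V/def2-TZVP//B3LYP-D3(BJ)/def2-SVP in the gas phase was 11.3 kcal/mol too high.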